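`CCOC(=O)/[CH:9]=[CH:5]/[CH2:3][N+:8](C)(C)[O-:4]>>CCOC(=O)[C@H:9]([CH:5]=[CH2:3])[O:4][N:8](C)C`

`C[N+:8](C)([O-:4])[CH2:3]/[CH:5]=[CH:9]/C1CC1>>C[N:8](C)[O:4][C@@H:9](C1CC1)[CH:5]=[CH2:3]`

Read from left to right, both reactions drawn here are of one class: each is a [2,3]-Meisenheimer rearrangement of an allylic amine oxide.

Single change between the two: the group on C9 is an ethoxycarbonyl group in the ethoxycarbonyl member, attached through its carbonyl carbon, and a cyclopropyl ring in the cyclopropyl member, attached through one ring carbon. The rest of the drawing is the same in both. Each reactant is an amine oxide with two formal charges: N8 is positive and carries two methyl groups, O4 and the methylene carbon C3, while O4 is negative. The chain runs on from C3 to C5, and C5 is joined to C9 by a double bond, drawn trans.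

For both members, the bond changes are these: C9-O4 forms and C3-N8 breaks. C9-C5 drops to a single bond, and C5-C3 rises to a double bond. Note for later: the varied group sits directly on C9, an atom of the new bond to O4.

Each product is a neutral hydroxylamine ether. O4 links N8, still holding its two methyl groups, to C9. C9 now bears one hydrogen, the varied group and a vinyl group made of C5 and C3, and it is a stereocentre as drawn.

The two barriers have the same kind of zero: the reactant at its lowest located minimum; no lower barrier is named where the two lie within 1.0 kcal/mol; every barrier below is an electronic energy in the gas phase; both levels use one set of geometries, optimised at B3LYP-D3(BJ)/def2-SVP.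

For the ethoxycarbonyl member the barrier at B3LYP-D3(BJ)/def2-SVP is 8.5 kcal/mol, for the cyclopropyl member it is 9.9 kcal/mol, a gap of 1.4 kcal/mol with the ethoxycarbonyl member as the lower.

At ωB97M-V/def2-TZVP the calculation gives 20.5 kcal/mol for the ethoxycarbonyl member and 20.1 kcal/mol for the cyclopropyl member; with 0.4 kcal/mol between the two, the barriers are too close to call.

The change from B3LYP-D3(BJ)/def2-SVP to ωB97M-V/def2-TZVP moves the ethoxycarbonyl member's barrier by +12.0 kcal/mol and the cyclopropyl member's by +10.2 kcal/mol; with its sign, as the cyclopropyl member's barrier less the ethoxycarbonyl member's, the gap reads +1.4 kcal/mol and then -0.4 kcal/mol: a move of 1.8 kcal/mol.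

Over 128 counted pairs, made of 81 reactions of this class, by size, the median move is 11.0 kcal/mol for a barrier and 1.1 kcal/mol for a gap, and eight gaps of ten move by 1.8 kcal/mol or less; where the gap is called at B3LYP-D3(BJ)/def2-SVP, in 64 pairs, the order holds at ωB97M-V/def2-TZVP in 54, turns in none and is too close to call in 10; this pair is among those counted.

If a further pair of this class is in question, carry the gap over from B3LYP-D3(BJ)/def2-SVP to ωB97M-V/def2-TZVP unchanged and allow 1.8 kcal/mol, which covers eight cases of ten; a single barrier is another matter: its median move, 11.0 kcal/mol, is at least twice the gap's, 1.1 kcal/mol; none of these numbers says how accurate either level is.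

This pair's gap moves by 1.8 kcal/mol, within the allowance of 1.8 kcal/mol; the pair's order, called at B3LYP-D3(BJ)/def2-SVP, comes too close to call at ωB97M-V/def2-TZVP.

How often such an estimate holds was counted on some computed cases of the class; for further cases it may hold less often.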